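Two new bonds have to be made in `[CH:5]#[N+:7][CH2-:8].C[C:6]#[C:3]c1ccc(F)cc1>>C[C:6]1=[C:3](c2ccc(F)cc2)[CH:5]=[N:7][CH2:8]1`: C5-C3 and C8-C6. As drawn, no pair of atoms is parted outright. C3-C6, a triple bond in the alkyne, stands as a double bond in the product, and C5-N7 likewise goes from triple to double. That product carries a five-membered ring through C3, C5, N7, C8 and C6, with the methyl group on C6 and the fluorophenyl group on C3.

As drawn, from left to right, this step is a 1,3-dipolar cycloaddition of a nitrile ylide to an alkyne.

The saddle point and the minima on both sides were optimised at B3LYP-D3(BJ)/def2-SVP, and every other level in this discussion is a single point on those geometries. Two questions stand open. How high is the barrier at the level of the geometries, and what reaction energy belongs to it? How far from those two numbers do the other levels stand?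

Energies are given in electronic energy at B3LYP-D3(BJ)/def2-SVP in the gas phase, unless something else is named, and a barrier is counted from the separated molecules. For the climb to the saddle point, the calculation gives a 10.0 kcal/mol barrier in electronic energy above the separated molecules at B3LYP-D3(BJ)/def2-SVP in the gas phase. The step as a whole comes out with a -89.1 kcal/mol reaction energy in electronic energy between the separate, relaxed molecules of the two sides at B3LYP-D3(BJ)/def2-SVP in the gas phase.

The next level to examine is B3LYP-D3(BJ)/def2-TZVP. Here the saddle point lies at an 11.4 kcal/mol barrier in electronic energy above the separated molecules at B3LYP-D3(BJ)/def2-TZVP//B3LYP-D3(BJ)/def2-SVP in the gas phase. The two sides of the step are separated by a -84.0 kcal/mol reaction energy in electronic energy between the separate, relaxed molecules of the two sides at B3LYP-D3(BJ)/def2-TZVP//B3LYP-D3(BJ)/def2-SVP in the gas phase. As for the shift, set against B3LYP-D3(BJ)/def2-SVP, B3LYP-D3(BJ)/def2-TZVP//B3LYP-D3(BJ)/def2-SVP raises the barrier, counted from the separated molecules, by 1.4 kcal/mol, both in electronic energy in the gas phase.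

Another functional enters with a pair of basis sets, and the smaller question is what each member of the pair reports. The first of them, M06-2X/6-31G(d), returns a 10.4 kcal/mol barrier in electronic energy above the separated molecules at M06-2X/6-31G(d)//B3LYP-D3(BJ)/def2-SVP in the gas phase. Its figure for the whole step is a -96.0 kcal/mol reaction energy in electronic energy between the separate, relaxed molecules of the two sides at M06-2X/6-31G(d)//B3LYP-D3(BJ)/def2-SVP in the gas phase. In terms of the shift, set against B3LYP-D3(BJ)/def2-SVP, M06-2X/6-31G(d)//B3LYP-D3(BJ)/def2-SVP moves the barrier, counted from the separated molecules, by 0.4 kcal/mol, which counts as about the same, both in electronic energy in the gas phase. The second, M06-2X/def2-TZVP, returns a 12.9 kcal/mol barrier in electronic energy above the separated molecules at M06-2X/def2-TZVP//B3LYP-D3(BJ)/def2-SVP in the gas phase. For the whole step it has a -88.1 kcal/mol reaction energy in electronic energy between the separate, relaxed molecules of the two sides at M06-2X/def2-TZVP//B3LYP-D3(BJ)/def2-SVP in the gas phase. Its shift reads as follows in the same terms: set against B3LYP-D3(BJ)/def2-SVP, M06-2X/def2-TZVP//B3LYP-D3(BJ)/def2-SVP raises the barrier, counted from the separated molecules, by 2.9 kcal/mol, both in electronic energy in the gas phase.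

Two levels remain, each with its own functional and basis set. What do they report for this one saddle point? The level ωB97M-V/def2-TZVP returns a 12.2 kcal/mol barrier in electronic energy above the separated molecules at ωB97M-V/def2-TZVP//B3LYP-D3(BJ)/def2-SVP in the gas phase. Across the whole step it has a -93.0 kcal/mol reaction energy in electronic energy between the separate, relaxed molecules of the two sides at ωB97M-V/def2-TZVP//B3LYP-D3(BJ)/def2-SVP in the gas phase. On the shift, set against B3LYP-D3(BJ)/def2-SVP, ωB97M-V/def2-TZVP//B3LYP-D3(BJ)/def2-SVP raises the barrier, counted from the separated molecules, by 2.2 kcal/mol, both in electronic energy in the gas phase. The final level, ωB97X-D/6-311+G(d,p), returns a 12.6 kcal/mol barrier in electronic energy above the separated molecules at ωB97X-D/6-311+G(d,p)//B3LYP-D3(BJ)/def2-SVP in the gas phase. Its value for the whole step is a -94.3 kcal/mol reaction energy in electronic energy between the separate, relaxed molecules of the two sides at ωB97X-D/6-311+G(d,p)//B3LYP-D3(BJ)/def2-SVP in the gas phase. On the shift once again, set against B3LYP-D3(BJ)/def2-SVP, ωB97X-D/6-311+G(d,p)//B3LYP-D3(BJ)/def2-SVP raises the barrier, counted from the separated molecules, by 2.6 kcal/mol, both in electronic energy in the gas phase.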